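Two bonds have to be made in `[CH2:3]=[N+:5]=[N-:8].C1COC([C:2]#[N:6])O1>>C1COC([C:2]2=[N:6][N:8]=[N:5][CH2:3]2)O1`, C3-C2 and N8-N6, and the drawing shows none broken outright. The step drawn here, read from left to right, is a 1,3-dipolar cycloaddition of a diazo compound to a nitrile. Partner A is `[CH2:3]=[N+:5]=[N-:8]`, which bears C3, N5 and N8, and partner B is `[N:6]#[C:2]C1OCCO1`, which bears C2 and N6.

In the product, C3-N5 drops to a single bond, and C2-N6, drawn triple in partner B, appears as a double bond. N5 stands between C3 and N8 in partner A, and C3 is a methylene end with two hydrogens and no further group. C2 is attached to the ring carbon that lies between the two oxygen atoms of a five-membered ring, and that ring is carried through unchanged. The new ring of the product has five atoms: C2, N6, N8, N5 and C3.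

The open questions are these. How far apart do C3 and C2 stand, and N8 and N6, when the system crosses the saddle point? Does one partner hand charge to the other? How high is the crossing, and where does the step end?

At the saddle point, which has a single imaginary frequency of 457i cm-1, the reacting atoms form a ring of five atoms. The optimised structure has C3-C2 at 1.98 Å and N8-N6 at 2.42 Å at the transition state. The ring closes with C3-C2 measuring 1.49 Å at the product end of the path and N8-N6 measuring 1.46 Å.

Lengths alone leave open how much bonding is there. Turning to the electrons, the charges are IAO charges and the bond orders are of Wiberg's kind, in the IAO basis, at B3LYP-D3(BJ)/def2-SVP. How much of each new bond is present at this point? C3-C2 has covered 43% of the way to its product bond order at the transition state, and N8-N6 has covered 23% of the way to its product bond order. The bond order of C3-C2 at the transition state, 0.44, is larger than that of N8-N6, 0.24. The bonds already present in the partners appear at the saddle point as C3-N5 with a bond order of 1.22 at the transition state, C2-N6 with a bond order of 2.51 and N5-N8 with a bond order of 2.39. On average the two forming bonds stand at 33% of their change in bond order, and this is an early transition state. Along the path, the path has a single stage.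

Which partner gives electrons? Partner A has given up 0.21 e of charge at the transition state, and partner B has taken up 0.21 e of charge at the transition state. The frontier orbitals of the partners offer two pairings. The gap from the HOMO of partner B to the LUMO of partner A at B3LYP-D3(BJ)/def2-SVP, 6.7 eV, is larger than the gap from the HOMO of partner A to the LUMO of partner B at B3LYP-D3(BJ)/def2-SVP, 6.3 eV.

Now the height of the crossing. Barriers are counted from the complex of the two partners; unless something else is named they are given in free energy (harmonic, 1 atm), in the gas phase, at ωB97M-V/def2-TZVP//B3LYP-D3(BJ)/def2-SVP. From that complex the calculation arrives at a 23.3 kcal/mol barrier in free energy (harmonic, 1 atm) above the complex of the two partners at ωB97M-V/def2-TZVP//B3LYP-D3(BJ)/def2-SVP in the gas phase. The end of the step comes with a reaction energy of -7.3 kcal/mol in free energy (harmonic, 1 atm) between the minima at the two ends of the path at ωB97M-V/def2-TZVP//B3LYP-D3(BJ)/def2-SVP in the gas phase.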